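At the reactant end of the path the four-membered ring is intact and every bond stands as drawn. The step on the page is `COC(OC)[C@@H:2]1[CH2:5][C:3](c2ccccc2)=[N:1]1>>COC(OC)/[CH:2]=[N:1]\[C:3](c1ccccc1)=[CH2:5]`. The step drawn here, read from left to right, is a four-electron ring opening of a 1-azetine.

I read the left side the way I would read any structure on a route plan. The ring holds four atoms: N1, C2, C5 and C3. N1 is doubly bonded to C3, and C3 carries the phenyl group. C5 is a methylene carbon that links C3 to C2. C2 carries one hydrogen and the dimethoxymethyl group, and it is the stereocentre of the reactant.

Now the right side. The ring has gone, and so has the stereocentre at C2. One bond breaks: C5-C2. N1-C2 rises to a double bond, C5-C3 rises to a double bond, and C3-N1 drops to a single bond. The four atoms now form an open chain that runs C5, C3, N1, C2, with a methylene end at C5. The phenyl group stays on C3, and the dimethoxymethyl group stays on C2.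

Two notes on the numbers. In what comes, unless something else is named, an energy here is an electronic energy at B3LYP-D3(BJ)/def2-SVP in the gas phase, and a barrier is counted from the minimum at the reactant end of the path. Also, by bond order is meant the Wiberg bond order in the IAO basis.

The bond to look at is C5-C2, the one that breaks. In the calculation, 6% into the stretch of the path in which the bonds change, the electronic energy at B3LYP-D3(BJ)/def2-SVP in the gas phase stands at 17.2 kcal/mol above the minimum at the reactant end of the path; C5-C2 is 1.76 Å long (bond order 0.91).

Where does the transition state lie? The transition state comes at 47% of the stretch of the path in which the bonds change. Judged by how far the bond changes have come, the transition state is central. Along the path the bonds change in one stage.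

How high is that transition state? The computed climb comes out as a 37.4 kcal/mol barrier in electronic energy above the minimum at the reactant end of the path at B3LYP-D3(BJ)/def2-SVP in the gas phase. Right beside it stands a 40.3 kcal/mol barrier in electronic energy above the minimum at the reactant end of the path at ωB97M-V/def2-TZVP//B3LYP-D3(BJ)/def2-SVP in the gas phase.

At what point on the path is the breaking bond midway through its change? C5-C2 reaches half of its change at 48% of the stretch of the path in which the bonds change.

Look again at C5-C2, the link between the methylene carbon and the carbon that bears the dimethoxymethyl group. Next on the path, 48% into the stretch of the path in which the bonds change, the electronic energy at B3LYP-D3(BJ)/def2-SVP in the gas phase stands at 37.3 kcal/mol above the minimum at the reactant end of the path; C5-C2 is 2.16 Å long (bond order 0.52).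

The point at 48% of that stretch is not the path's end: its energy stands 38.2 kcal/mol above the minimum at the product end of the path. The step as drawn comes out with a reaction energy of -0.9 kcal/mol in electronic energy between the minima at the two ends of the path at B3LYP-D3(BJ)/def2-SVP in the gas phase. With the geometries unchanged, a better level, ωB97M-V/def2-TZVP, gives this step a reaction energy of +4.1 kcal/mol. In electronic energy the step is therefore uphill, not downhill.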